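Start with what sits around the reacting atoms. In `O=C1N(C2CC2)C(=O)[CH:4]=[CH:1]1` the ring alkene C1-C4 lies between two carbonyl groups, one on each carbon, and both carbonyls are tied to a nitrogen that carries a cyclopropyl ring. The other molecule, `[N-:8]=[N+:7]=[O:3]`, is a chain of three atoms: O3 at one end, N8 with a formal negative charge at the other, and N7 with a formal positive charge in the middle.

To reach `O=C1N(C2CC2)C(=O)[C@H:4]2[N:8]=[N:7][O:3][C@@H:1]12`, two new bonds are needed. O3-C1 forms and N8-C4 forms. C1-C4 and N7-O3 each drop to a single bond. The reacting atoms close a ring of five atoms, joined to the imide ring along C1-C4.

How high is the climb to that saddle point, and how does the answer depend on the way it is quoted? A convention comes before any number: barriers are counted from the separated molecules; unless something else is named they are given in electronic energy, in the gas phase, at ωB97M-V/def2-TZVP//B3LYP-D3(BJ)/def2-SVP. On those terms the calculation gives a barrier of 29.2 kcal/mol in electronic energy above the separated molecules at ωB97M-V/def2-TZVP//B3LYP-D3(BJ)/def2-SVP in the gas phase.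

Now the kind of energy, one change at a time. With the vibrations of the molecules counted in, the calculation finds that going from electronic energy to electronic energy with zero-point energy moves the barrier, counted from the separated molecules, by 0.7 kcal/mol, which counts as about the same. The enthalpy of activation is the heat content of the transition state minus that of the starting molecules, thermal terms included. According to the calculation, going from electronic energy to enthalpy moves the barrier, counted from the separated molecules, by 0.0 kcal/mol, which counts as about the same. What does free energy do to the number? The calculation gives a barrier of 40.9 kcal/mol in free energy (harmonic, 1 atm) above the separated molecules at ωB97M-V/def2-TZVP//B3LYP-D3(BJ)/def2-SVP in the gas phase. With the low modes handled another way, the calculation finds that going from electronic energy to free energy (low modes after Grimme, 1 atm) raises the barrier, counted from the separated molecules, by 12.1 kcal/mol. With the other standard state, the calculation gives a barrier of 39.0 kcal/mol in free energy (harmonic, 1 M) above the separated molecules at ωB97M-V/def2-TZVP//B3LYP-D3(BJ)/def2-SVP in the gas phase, and with both changes it gives a barrier of 39.3 kcal/mol in free energy (low modes after Grimme, 1 M) above the separated molecules at ωB97M-V/def2-TZVP//B3LYP-D3(BJ)/def2-SVP in the gas phase.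

What do other levels make of the same geometry? Side by side, the same saddle point gives a barrier in electronic energy above the separated molecules in the gas phase of 24.3 kcal/mol at B3LYP-D3(BJ)/def2-SVP, 27.6 kcal/mol at B3LYP-D3(BJ)/def2-TZVP, 32.2 kcal/mol at M06-2X/def2-TZVP, 29.5 kcal/mol at ωB97X-D/6-311+G(d,p) and 29.2 kcal/mol at ωB97M-V/def2-TZVP. Against the geometry's own level, the calculation finds that going from B3LYP-D3(BJ)/def2-SVP to B3LYP-D3(BJ)/def2-TZVP//B3LYP-D3(BJ)/def2-SVP, in electronic energy in the gas phase, raises the barrier by 3.3 kcal/mol. Likewise, going from B3LYP-D3(BJ)/def2-SVP to ωB97X-D/6-311+G(d,p)//B3LYP-D3(BJ)/def2-SVP, in electronic energy in the gas phase, raises the barrier by 5.2 kcal/mol. For the remaining functional, going from B3LYP-D3(BJ)/def2-SVP to M06-2X/def2-TZVP//B3LYP-D3(BJ)/def2-SVP, in electronic energy in the gas phase, raises the barrier by 7.9 kcal/mol.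

Does a surrounding solvent model move the barrier? For toluene the calculation finds that going from the gas phase to a conductor-like polarizable continuum model of toluene at B3LYP-D3(BJ)/def2-SVP, in electronic energy, moves the barrier by 0.1 kcal/mol, which counts as about the same, and that going from the gas phase to the SMD (solvation model based on density) continuum model of toluene at B3LYP-D3(BJ)/def2-SVP, in electronic energy, moves the barrier by 0.1 kcal/mol, which counts as about the same. For acetonitrile it finds that going from the gas phase to a conductor-like polarizable continuum model of acetonitrile at B3LYP-D3(BJ)/def2-SVP, in electronic energy, moves the barrier by 0.1 kcal/mol, which counts as about the same, and that going from the gas phase to the SMD (solvation model based on density) continuum model of acetonitrile at B3LYP-D3(BJ)/def2-SVP, in electronic energy, moves the barrier by 1.0 kcal/mol, which counts as about the same.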